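Start with the groups in the reaction as drawn, `CO[C:3]1=[CH:1]CCC[C@@H:6]1[N:7]=[N+:2]=[N-:5]>>CO[C:3]1=[CH:6]CCC[C@H:1]1[N:5]=[N+:2]=[N-:7]`: an azide group sits on C6, bonded through N7, and next to it, on C3, sits a methoxy group. The step drawn here, read from left to right, is a [3,3]-sigmatropic shift of an allylic azide (Winstein rearrangement). The two sides of this step are mirror images of one molecule, which a drawing without stereo marks does not show: the step is degenerate. What is the molecule on the left? It is a ring of six carbon atoms with one double bond, between C3 and C1, and three methylene groups link C1 to C6 to close that ring. C1 and C6 each carry one hydrogen. The azide chain runs N7, N2, N5, with the positive formal charge on N2 and the negative one on the terminal atom N5. Which bonds change? N5-C1 forms and N7-C6 breaks. C3-C1 drops to a single bond, and C6-C3 rises to a double bond. And the molecule on the right? Its azide group stands on C1, bonded through N5, and N7 is its terminal atom, with the negative formal charge. A solvent model enters by single points alone, on the geometries optimised in the gas phase; one level serves throughout, B3LYP-D3(BJ)/def2-SVP, and the energies are electronic; a barrier is counted from the reactant at its lowest located minimum. This step's barrier is 28.8 kcal/mol in the gas phase and 27.4 kcal/mol in a conductor-like polarizable continuum model of toluene; that makes a shift of -1.4 kcal/mol. Among the steps counted for the class, 140 in all, the median of the shifts is -0.9 kcal/mol, and -1.4 kcal/mol to -0.4 kcal/mol is the span of eight in ten; this step does not belong to those counted and lies at the lower edge of that span; most steps with a note of their own were left out of such counts, and so was this one. Where a further step of this class comes in, take 0.9 kcal/mol off the value in the gas phase, and the result estimates that step's barrier in the conductor-like model of toluene, plus or minus 0.5 kcal/mol, the farthest that the span runs from its median; what the margin covers is the shift's spread among the counted steps, not a model's error; with 0.5 kcal/mol of margin on 0.9 kcal/mol, eight cases of ten share the sign of the shift, while its size runs from -1.4 kcal/mol to -0.4 kcal/mol. Worked through for this step, 28.8 kcal/mol less 0.9 kcal/mol equals 27.9 kcal/mol; in the conductor-like model of toluene the calculation finds 27.4 kcal/mol; the two lie 0.5 kcal/mol apart, inside the margin; without the 0.9 kcal/mol of the rule the gap is 1.4 kcal/mol.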